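Which bonds change in the step `C[B:2](C)[C@H:1]1[CH:8]=[CH:4][CH:5]=[C:3]1c1ccoc1>>C[B:2](C)[C@@H:8]1[CH:1]=[C:3](c2ccoc2)[CH:5]=[CH:4]1`, and what barrier does it have?

The boron atom B2 carries two methyl groups and sits on C1, a ring carbon that also bears one hydrogen. C1 has two ring neighbours, C3 and C8. C3 bears a furan ring, joined through a furan carbon that has no bond to the furan oxygen, and C8 bears one hydrogen. The step drawn here, read from left to right, is a [1,5]-sigmatropic shift of a boryl group around a cyclopentadiene ring.

The five-membered carbon ring of the reactant holds one saturated carbon, C1, and two double bonds, one between C8 and C4 and the other between C5 and C3. C4 and C5 each bear one hydrogen and are joined by a single bond as drawn. B2 is bonded to three carbons: the two of its methyl groups and C1. The molecule carries no formal charge.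

In this step the B2-C8 bond forms and the B2-C1 bond breaks. Within the ring, C1-C3 rises to a double bond and C4-C5 rises to a double bond, while C8-C4 drops to a single bond and C5-C3 drops to a single bond. The two methyl groups stay on boron, and the furan ring stays on C3.

The product is again a cyclopentadiene, with C8 as its saturated carbon, bearing B2 and one hydrogen. The furan ring now stands on the new C1-C3 double bond, and C1 keeps its hydrogen.

Gas phase, electronic energies, barriers from the reactant at its lowest located minimum; the geometries come from B3LYP-D3(BJ)/def2-SVP. This step's barrier is 4.1 kcal/mol at B3LYP/def2-SVP and 4.7 kcal/mol at B3LYP-D3(BJ)/def2-SVP: it moves by +0.6 kcal/mol. The 44 steps of its class computed alike show +0.1 kcal/mol in the median for that change, eight of ten between -0.9 kcal/mol and +0.8 kcal/mol: this step lies inside that span. A small median move, +0.1 kcal/mol: what counts on a next step of this class computed alike is the allowance, 1.0 kcal/mol around the barrier at B3LYP/def2-SVP with the median added: it held in eight of ten or more of these steps. For this step too the sum came within the allowance: 4.2 kcal/mol, 0.5 kcal/mol from its barrier at B3LYP-D3(BJ)/def2-SVP; without the median added the miss is 0.6 kcal/mol; this step is one of the 44 steps counted.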